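Read the labels in `COc1cccc(/[CH:5]=[CH:4]\[CH2:7][O:2][C:9](C(F)(F)F)=[NH:8])c1>>COc1cccc([C@H:5]([CH:4]=[CH2:7])[NH:8][C:9](C(F)(F)F)=[O:2])c1` and you have the bonds to be made and broken: N8-C5 forms and O2-C7 breaks. As drawn, from left to right, this step is a [3,3]-sigmatropic rearrangement of an allylic imidate to an amide (the Overman type). What are you looking at on the left, in `COc1cccc(/[CH:5]=[CH:4]\[CH2:7][O:2][C:9](=[NH:8])C(F)(F)F)c1`? C5 carries a benzene ring, and that ring has a methoxy group meta to C5. A double bond joins C5 to C4, and the benzene ring and C7 are drawn cis across it. C7 is a methylene carbon bonded to C4 and to O2. O2 links on to C9, which carries a trifluoromethyl group and a double bond to N8, and N8 bears one hydrogen. And what stands on the right, in `[CH2:7]=[CH:4][C@H:5]([NH:8][C:9](=[O:2])C(F)(F)F)c1cccc(OC)c1`? You have an amide, with O2 as its carbonyl oxygen. C9-O2 rises to a double bond, and N8-C9 drops to a single bond. N8 now links C9 to C5 and still bears a hydrogen. What has become of the three-carbon chain? C4-C5 drops to a single bond and C7-C4 rises to a double bond, which makes C7 a methylene end and C4 and C7 a vinyl group on C5. How many different groups does C5 hold on this side? Four: a hydrogen, the benzene ring, the vinyl group and N8. You are looking at a stereocentre at C5, drawn with one configuration. The geometries come from B3LYP-D3(BJ)/def2-SVP and stay the same at both levels; the comparison is of electronic energies in the gas phase; each reaction energy is taken between the reactant and the product, each at its lowest located minimum. From B3LYP-D3(BJ)/def2-SVP to ωB97M-V/def2-TZVP this step's reaction energy goes from -13.9 kcal/mol to -14.3 kcal/mol; that is a shift of -0.4 kcal/mol. Within the class, over 279 counted steps, the median shift is +2.6 kcal/mol and eight of ten fall between +0.6 kcal/mol and +4.7 kcal/mol; this step is among those counted and lies under that span. For a further step of this class, add 2.6 kcal/mol to the value at B3LYP-D3(BJ)/def2-SVP, and the result estimates that step's reaction energy at ωB97M-V/def2-TZVP, allowing 2.1 kcal/mol (how far that span reaches from its median); what the margin covers is the shift's spread among the counted steps, not the error of either level. Applied to this step, the rule turns -13.9 kcal/mol into -11.3 kcal/mol (plus 2.6 kcal/mol), where ωB97M-V/def2-TZVP gives -14.3 kcal/mol, 3.0 kcal/mol away, outside the margin.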